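`Clc1ccc([C:6]([CH:4]=[C:5]=[O:2])=[O:7])cc1.[CH:8]#[CH:3]>>Clc1ccc(-[c:6]2[cH:4][c:5](=[O:2])[cH:3][cH:8][o:7]2)cc1`

`CC(=O)OC[C:6](=[O:7])[CH:4]=[C:5]=[O:2].[CH:8]#[CH:3]>>CC(=O)OC[c:6]1[o:7][cH:8][cH:3][c:5](=[O:2])[cH:4]1`

Taken from left to right as drawn, the one reaction is a [4+2] cycloaddition of an alpha-oxoketene with an alkyne to a 4H-pyran-4-one and so is the other.

The 4-chlorophenyl member and the acetoxymethyl member share the same reacting atoms. The left-hand side of each has two molecules. One is acetylene, with C8 triply bonded to C3. The other is the alpha-oxoketene: carbonyl carbon C6 carries O7 and is singly bonded to C4, and C4 is double-bonded to C5, which carries O2. The right-hand side of each has one molecule, built around a six-membered ring of O7, C6, C4, C5, C3 and C8, with O2 outside the ring as the ketone oxygen on C5.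

Two bonds are new: O7-C8 and C5-C3. No link between two atoms is gone. C6-C4 rises to a double bond, while O7-C6 and C4-C5 each drop to a single bond. C8-C3 is triple on the left and double on the right.

The one group that changes stands on C6: 4-chlorophenyl in the 4-chlorophenyl member, acetoxymethyl in the acetoxymethyl member. On both sides it sits directly on an atom whose bonds change, the carbonyl carbon on the left and the ring carbon next to O7 on the right. The chlorine stands across the benzene ring from C6, and the acetoxy oxygen is one methylene carbon away from C6.

Lower means more negative or less positive, and a lower member is named only where the two differ by more than 1.0 kcal/mol; the four reaction energies are electronic energies, computed for the gas phase; for both members the reaction energy is taken between the separate, relaxed molecules of the two sides, right-hand side less left-hand side; the four numbers rest on the structures optimised at B3LYP-D3(BJ)/def2-SVP.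

At B3LYP-D3(BJ)/def2-SVP, -64.3 kcal/mol is computed as the reaction energy of the 4-chlorophenyl member, -61.4 kcal/mol as that of the acetoxymethyl member, so that the 4-chlorophenyl member lies 2.9 kcal/mol lower.

Taken at ωB97M-V/def2-TZVP, the reaction energy is -56.9 kcal/mol in the 4-chlorophenyl member's case and -56.4 kcal/mol in the acetoxymethyl member's: a difference of 0.5 kcal/mol, too close to call.

The difference, the acetoxymethyl member's reaction energy less the 4-chlorophenyl member's, is what a formal exchange would cost or give: the acetoxymethyl member's reaction forwards together with the 4-chlorophenyl member's backwards.

The step from B3LYP-D3(BJ)/def2-SVP to ωB97M-V/def2-TZVP changes the reaction energy of the 4-chlorophenyl member by +7.4 kcal/mol and that of the acetoxymethyl member by +5.0 kcal/mol; the difference was +2.9 kcal/mol and becomes +0.5 kcal/mol: a change of 2.4 kcal/mol.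

For this class the count runs over 333 pairs, which draw on 229 reactions: a reaction energy shifts by 6.0 kcal/mol in the median, a difference by 0.6 kcal/mol (sizes only); eight in ten differences change by 1.4 kcal/mol at most; ranking is possible at B3LYP-D3(BJ)/def2-SVP for 217 pairs: at ωB97M-V/def2-TZVP the ranking comes out the same in 194, opposite in none, too close to call in 23; this pair is part of that count.

In the case of one more pair from this class, take the difference at ωB97M-V/def2-TZVP to be its value at B3LYP-D3(BJ)/def2-SVP: within 1.4 kcal/mol of that value eight times out of ten; of the 217 ranked pairs the ranking survives in 194; single reaction energies are shifted at least twice as much, 6.0 kcal/mol against 0.6 kcal/mol in the median; whether either level is right in itself, these counts do not say.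

For this pair the rule is off by 2.4 kcal/mol, a miss outside the 1.4 kcal/mol that covers eight pairs in ten; the 4-chlorophenyl member lies lower at B3LYP-D3(BJ)/def2-SVP, while at ωB97M-V/def2-TZVP no lower member can be named.

How often such an estimate holds was counted on some computed cases of the class; for further cases it may hold less often.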